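Notes to self on the step `[O:9]=[CH2:4].C1[CH2:3][CH:5]1[NH2:2]>>[H]/[N:2]=[CH:5]/C[CH2:3][CH2:4][OH:9]`. Start with what is drawn. The partners are `[CH2:4]=[O:9]` and `[NH2:2][CH:5]1C[CH2:3]1`. C5 is a ring carbon of the three-membered ring and carries the amino group, whose nitrogen is N2; H2 sits on N2. C3 is a ring methylene directly joined to C5. On the other partner, C4 is the carbonyl carbon with two hydrogens and O9 is its oxygen. The product is `[H]/N=C/CCCO`, an open chain with an imine at one end and a hydroxyl group at the other.

Bond bookkeeping from the drawings. C4-C3 forms and O9-H2 forms. C3-C5 breaks, which opens the ring, and N2-H2 breaks. C5-N2 rises to a double bond, and C4-O9 drops to a single bond. The reacting atoms C4, C3, C5, N2, H2 and O9 make a ring of six atoms at the transition state.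

What would one expect with no numbers at hand? The forecaster reasoned that the ring bond takes the part which a carbon-carbon double bond plays in an ene reaction. It reasoned that ene reactions of this carbonyl partner are already costly, and that a ring bond having to turn toward the carbonyl carbon should add to the cost. On sequence, the forecaster expected the carbonyl carbon to start bonding to the ring methylene before the ring bond gives way, since it thought that the amino group helps only once the new bond pulls electron density away. The hydrogen transfer should come afterwards, because the forecaster thought that the oxygen becomes basic only once the carbonyl pi bond is used up. From this the forecaster pictured a central transition state in the heavy atoms. A separate phase of ring opening and hydrogen relay should then come, which would make two stages through one transition state.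

Conventions, then the path: unless something else is named, an energy here is an electronic energy at B3LYP-D3(BJ)/def2-SVP in the gas phase, and a barrier is counted from the complex of the two partners. Also, the bond orders are of Wiberg's kind, in the IAO basis and the charges are IAO charges.

On the way up, the things to look at are the two carbon-carbon distances and whether H2 still belongs to nitrogen: 23% into the stretch of the path in which the bonds change, the electronic energy at B3LYP-D3(BJ)/def2-SVP in the gas phase stands at 26.2 kcal/mol above the complex of the two partners; C4-C3 is 2.37 Å long (bond order 0.17), O9-H2 is 1.89 Å long (0.06), C3-C5 is 1.85 Å long (0.66), N2-H2 is 1.02 Å long (0.85).

Where is the top? In the calculation the transition state lies at 46% of the stretch of the path in which the bonds change. The climb comes out as a barrier of 31.6 kcal/mol in electronic energy above the complex of the two partners at B3LYP-D3(BJ)/def2-SVP in the gas phase. Beside it, on the same geometries, the calculation gives a barrier of 38.2 kcal/mol in electronic energy above the complex of the two partners at ωB97M-V/def2-TZVP//B3LYP-D3(BJ)/def2-SVP in the gas phase. On the height: the blind forecast of 39.0 kcal/mol for the barrier in electronic energy above the complex of the two partners at B3LYP-D3(BJ)/def2-SVP in the gas phase came out 7.4 kcal/mol too high. On the position of the top: the blind forecast that the transition state would be central does not hold: judged by how far the bond changes have come, the transition state is early.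

Next question: how do the ring bond and the hydrogen transfer stand to each other? The calculation says that along the path C3-C5 changes before O9-H2. For the two bonds to H2, along the path N2-H2 and O9-H2 change together. On the two carbon-carbon bonds: the blind forecast that C4-C3 would change before C3-C5 along the path has the numbers leaning against it: the bond orders on the way up put C3-C5 ahead, though the lead is not wide enough on every measure for a firm call.

Now the product end, where the thing to check is which atom owns H2 and what remains between C3 and C5: 98% into the stretch of the path in which the bonds change, the electronic energy at B3LYP-D3(BJ)/def2-SVP in the gas phase stands at -18.5 kcal/mol above the complex of the two partners; C4-C3 is 1.69 Å long (bond order 0.95), O9-H2 is 0.99 Å long (0.73), C3-C5 is 2.30 Å long (0.03), N2-H2 is 1.68 Å long (0.15).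

On the shape of the path: the blind forecast that the path would run in two stages does not hold: the path has a single stage.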